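What could the forecaster see? It had the step as drawn, `C/[C:7]([N:2]=[N+:9]=[N-:5])=[N:4]\c1cccc(Cl)c1>>C[c:7]1[n:2][n:9][n:5][n:4]1-c1cccc(Cl)c1`, along with the bonds that change, the level and the medium. It had none of the energies, lengths or charges of the calculation. On the left stands an open chain. C7 carries a methyl group and is doubly bonded to N4, which bears the meta-chlorophenyl ring, and C7 is also bonded to N2, which starts the azide chain N2, N9, N5. On the right stands a five-membered ring. Its atoms are C7, N2, N9, N5 and N4, and N4-N5 is the new bond. The step drawn here, read from left to right, is an azide-tetrazole ring closure.

Three things have to be known: how high the climb is, how long the forming bond is at the saddle point, and where on the path that saddle point lies. From the structures the forecaster reasoned that the lone pair on N4 would attack N5. It argued that the rest of the change would be a shuffling of pi electrons. The barrier should then be set by the cost of bending the azide unit, rotating it toward the imine and pyramidalizing N4. The forecaster expected the meta-chlorophenyl ring to raise that cost a little by weakening the attack of the N4 lone pair. The forecaster assumed a lowest reactant minimum with the azide turned away from N4, and it reasoned that part of the barrier would be conformational. The forecaster judged that the stabilization released in the ring and a concerted course would keep the cost in check, and it guessed one figure for the barrier. The forecaster expected N4-N5 at the saddle point to be longer than in the ring and shorter than in the open reactant, and it concluded that the transition state would be central.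

A convention comes first: energies are given in electronic energy at ωB97M-V/def2-TZVP//B3LYP-D3(BJ)/def2-SVP in the gas phase, unless something else is named, and a barrier is counted from the reactant at its lowest located minimum. Where does the product lie against the reactant? For the whole step the calculation finds a -17.0 kcal/mol reaction energy in electronic energy between the separate, relaxed molecules of the two sides at ωB97M-V/def2-TZVP//B3LYP-D3(BJ)/def2-SVP in the gas phase.

How high is the climb, and does the answer hang on the surroundings? Going from the gas phase to a conductor-like polarizable continuum model of acetonitrile at B3LYP-D3(BJ)/def2-SVP, in electronic energy, moves the barrier, counted from the reactant at its lowest located minimum, by 0.5 kcal/mol, which counts as about the same. Alongside it, going from the gas phase to the SMD (solvation model based on density) continuum model of acetonitrile at B3LYP-D3(BJ)/def2-SVP, in electronic energy, lowers the barrier, counted from the reactant at its lowest located minimum, by 1.2 kcal/mol. Does it hang on the functional and the basis set? With the saddle point and the minima on both sides kept as optimised at B3LYP-D3(BJ)/def2-SVP, the barrier in electronic energy above the reactant at its lowest located minimum in the gas phase comes to 14.5 kcal/mol at B3LYP-D3(BJ)/def2-SVP, 13.3 kcal/mol at B3LYP/6-31G(d), 14.9 kcal/mol at B3LYP-D3(BJ)/def2-TZVP, 16.0 kcal/mol at ωB97X-D/def2-SVP and 15.2 kcal/mol at ωB97M-V/def2-TZVP. The blind forecast of 21.0 kcal/mol for the barrier in electronic energy above the reactant at its lowest located minimum at ωB97M-V/def2-TZVP//B3LYP-D3(BJ)/def2-SVP in the gas phase lies 5.8 kcal/mol over the calculated value.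

Is there a genuine saddle point on this path? The optimised structure has a single imaginary frequency of 261i cm-1, and the path has a single stage.

How long is the forming bond there? The saddle point shows N4-N5 measuring 2.15 Å at the transition state. The forecast of 2.05 Å for N4-N5 is 0.10 Å shorter than the calculated value and counts as a hit. For scale, the path ends with N4-N5 measuring 1.36 Å at the product end of the path.

How far has the electronic change gone at that point? A definition is needed here: bond orders are Wiberg bond orders in the IAO basis and charges are IAO charges, at B3LYP-D3(BJ)/def2-SVP. The two atoms that meet can be tracked one at a time. The open chain has N4 with a charge of -0.32 e at the reactant end of the path, and the saddle point has N4 with a charge of -0.24 e at the transition state. Its partner goes from N5 with a charge of -0.11 e at the reactant end of the path to N5 with a charge of -0.06 e at the transition state. The new bond comes with a bond order of 0.33 for N4-N5, and N4-N5 has made 25% of its change in bond order. The other changing bonds stand at a bond order of 1.16 for C7-N2, a bond order of 1.67 for N4-C7 and a bond order of 2.21 for N9-N5. As for the place of the saddle point along the path, the blind forecast that the transition state would be central does not hold: the saddle point is early.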